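`ClC=[C:8]=[O:1].O=[C:5]=[CH:6]F`

You have to make two bonds here, C6-C8 and C5-O1, and this is the reaction as drawn: `ClC=[C:8]=[O:1].O=[C:5]=[CH:6]F>>O=[C:5]1[O:1]/[C:8](=C\Cl)[C@@H:6]1F`. As drawn, from left to right, this step is a [2+2] cycloaddition of two ketenes to a 4-alkylidene beta-lactone (the diketene type). What are the two molecules? On the left stands `ClC=[C:8]=[O:1]`, chloroketene. Its central carbon is C8, doubly bonded to O1 and also doubly bonded to a carbon that carries a chlorine atom and a hydrogen. Beside it stands `O=[C:5]=[CH:6]F`, fluoroketene. Here the central carbon is C5, doubly bonded to an oxygen with no label and doubly bonded to C6, which carries a fluorine atom and a hydrogen. Which atom meets which? C6, the substituted end of the fluoroketene, joins C8, the central carbon of the chloroketene: C6-C8 is a new bond. O1, the oxygen of the chloroketene, joins C5, the central carbon of the fluoroketene: C5-O1 is the other new bond. Which double bond of each ketene is used? In the chloroketene it is the carbon-oxygen one: C8-O1 drops to a single bond. In the fluoroketene it is the carbon-carbon one: C6-C5 drops to a single bond. What is new in `O=[C:5]1[O:1]/[C:8](=C\Cl)[C@@H:6]1F`? It has a four-membered ring of C5, O1, C8 and C6. C5 now bears its carbonyl oxygen, O1 and C6. C8 now bears O1, C6 and a double bond to the chlorine-bearing carbon outside the ring. C6 now bears fluorine, hydrogen, C5 and C8. Barriers from the separated molecules, in electronic energy, in the gas phase, on geometries optimised at B3LYP-D3(BJ)/def2-SVP. From M06-2X/def2-TZVP to ωB97M-V/def2-TZVP this step's barrier goes from 9.7 kcal/mol to 9.8 kcal/mol: by +0.1 kcal/mol. For that change the class's median is -0.9 kcal/mol over 266 steps computed alike; eight of ten lie between -1.8 kcal/mol and -0.3 kcal/mol; this step lies over the upper end of that span. For a next step of this class computed alike: add the class's median to the barrier at M06-2X/def2-TZVP and allow for 0.9 kcal/mol: so near the sum came to the barrier at ωB97M-V/def2-TZVP in eight of ten or more of these steps. On this step itself 9.7 kcal/mol with the median added gives 8.8 kcal/mol, 1.0 kcal/mol from the 9.8 kcal/mol at ωB97M-V/def2-TZVP: outside that allowance.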